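`CC(C)/[CH:7]=[S+:5]/[O-:6].C[C:8](C1CC1)=[CH2:4]>>CC(C)[C@@H:7]1[S:5][O:6][CH2:4][C@@:8]1(C)C1CC1`

`CC(C)/[CH:7]=[S+:5]/[O-:6].C[C:8](c1ccoc1)=[CH2:4]>>CC(C)[C@@H:7]1[S:5][O:6][CH2:4][C@@:8]1(C)c1ccoc1`

The pair shown is made of two reactions of a single class: from left to right as drawn, a 1,3-dipolar cycloaddition of a sulfine (a thiocarbonyl oxide) to an alkene each time.

Both reactions start from one and the same sulfine: an isopropyl group on C7, a C7-S5 double bond and O6 on S5, with S5 drawn positive and O6 negative. Its partner on the left-hand side is an alkene with a bare methylene end at C4 and, at C8, a methyl group and one further group. In the cyclopropyl member that further group is a three-membered carbon ring. In the 3-furyl member it is a five-membered ring holding one oxygen, joined to C8 through a ring carbon that has no bond to that oxygen.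

The right-hand side of each reaction is a single molecule with a new five-membered ring made of C7, S5, O6, C4 and C8. C7-C8 is a new bond, and O6-C4 is a new bond. No bond breaks outright. C7-S5 drops to a single bond, C8-C4 drops to a single bond, and S5 and O6 carry no charge in the product.

The one changed group sits directly on C8, an atom whose bonds change. On the left C8 is an alkene carbon; on the right it is a ring carbon bonded to C7, C4, the methyl group and the changed group.

One definition serves both members: right-hand side less left-hand side, taken between the separate, relaxed molecules of the two sides; lower means more negative or less positive, and a lower member is named only where the two differ by more than 1.0 kcal/mol; the structures of reactants and products were optimised once, at B3LYP-D3(BJ)/def2-SVP, and both levels use them; gas phase and electronic energy are common to the four reaction energies.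

Taken at M06-2X/def2-TZVP, the reaction energy is -33.1 kcal/mol in the cyclopropyl member's case and -32.0 kcal/mol in the 3-furyl member's: the cyclopropyl member is lower in reaction energy by 1.1 kcal/mol.

At ωB97M-V/def2-TZVP the reaction energy of the cyclopropyl member is -32.1 kcal/mol and that of the 3-furyl member -31.6 kcal/mol: a difference of 0.5 kcal/mol, too close to call.

Subtracting the cyclopropyl member's reaction energy from the 3-furyl member's gives the energy of a formal exchange: the 3-furyl member's reaction forwards, the cyclopropyl member's backwards.

Putting ωB97M-V/def2-TZVP in place of M06-2X/def2-TZVP shifts the cyclopropyl member's reaction energy by +1.0 kcal/mol and the 3-furyl member's by +0.4 kcal/mol; that takes the difference from +1.1 kcal/mol to +0.5 kcal/mol: a change of 0.6 kcal/mol.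

From 376 reactions of this class 480 pairs were formed and counted: a pair's difference changes by a median of 0.3 kcal/mol, against 0.6 kcal/mol for a reaction energy alone, both as sizes; in eight pairs out of ten the change is 0.7 kcal/mol or less; 354 pairs can be ranked at M06-2X/def2-TZVP, and at ωB97M-V/def2-TZVP the ranking is unchanged in 334, reversed in none and lost, as too close, in 20; this pair is part of that count.

Given a further pair from this class, the difference at ωB97M-V/def2-TZVP can be put equal to the one at M06-2X/def2-TZVP, a rule that is off by 0.7 kcal/mol or less eight times out of ten; the lower member stays the lower in 334 of 354 pairs that can be ranked; the 0.3 kcal/mol of a difference compares with 0.6 kcal/mol for a reaction energy on its own: at least double; the accuracy of either level is not what these counts test.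

The rule, applied to this pair, misses by 0.6 kcal/mol, within the 0.7 kcal/mol allowed; the ranking that can be given at M06-2X/def2-TZVP, with the cyclopropyl member lower, is too close to call at ωB97M-V/def2-TZVP.

How often such an estimate holds was counted on some computed cases of the class; for further cases it may hold less often.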